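`C[C@H:9]1[CH:5]=[C:7](c2ccc(Br)cc2)[CH2:6][S:2]1(=O)=O>>C/[CH:9]=[CH:5]\[C:7](c1ccc(Br)cc1)=[CH2:6].O=[S:2]=O`

`C[C@H:9]1[CH:5]=[C:7](F)[CH2:6][S:2]1(=O)=O>>C/[CH:9]=[CH:5]\[C:7](F)=[CH2:6].O=[S:2]=O`

Each of the two reactions drawn here, read from left to right, is a cheletropic loss of sulfur dioxide from a 3-sulfolene to a diene.

The single change between the two reactions sits on C7: the 4-bromophenyl member carries a 4-bromophenyl group there, the fluoro member a fluorine atom. In the 4-bromophenyl group the bromine stands para to the ring carbon bonded to C7. Everything else in the two drawings is identical. Each reactant is a five-membered ring of S2, C6, C7, C5 and C9. S2 carries two oxygen atoms, each by a double bond, and is bonded to C6 and C9. C6 is a methylene carbon, C5 bears one hydrogen, and C5-C7 is the ring's double bond. C9 is a stereocentre with a methyl group and one hydrogen. In both members, C9-S2 and C6-S2 break. C9-C5 rises to a double bond, C7-C6 rises to a double bond, and C5-C7 drops to a single bond. The varied group stands on neither carbon that loses its bond to sulfur: C7 is next to C6, one of those two carbons. The products are sulfur dioxide, made up of S2 and its two oxygen atoms, and an open-chain diene. Its chain runs from the methyl group through C9, C5 and C7 to the terminal methylene carbon C6, with the varied group still on C7. The double bond between C9 and C5 is drawn cis, with the methyl group and C7 on one side, and the stereocentre at C9 is gone.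

The barriers are told in electronic energy, in the gas phase; no lower barrier is named where the two lie within 1.0 kcal/mol; no structure is optimised anew for either level: the geometries are those of B3LYP-D3(BJ)/def2-SVP; a barrier means, for both members, the height above the reactant at its lowest located minimum.

At B3LYP-D3(BJ)/def2-SVP, the 4-bromophenyl member has a barrier of 24.1 kcal/mol and the fluoro member one of 21.6 kcal/mol: the fluoro member has the lower one, by 2.5 kcal/mol.

For the 4-bromophenyl member the barrier at B3LYP-D3(BJ)/def2-TZVP is 29.1 kcal/mol, for the fluoro member it is 26.8 kcal/mol; the fluoro member's is the lower by 2.3 kcal/mol.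

The 4-bromophenyl member's barrier moves by +5.0 kcal/mol from B3LYP-D3(BJ)/def2-SVP to B3LYP-D3(BJ)/def2-TZVP, the fluoro member's by +5.2 kcal/mol; with its sign, as the fluoro member's barrier less the 4-bromophenyl member's, the gap reads -2.5 kcal/mol and then -2.3 kcal/mol: a move of 0.2 kcal/mol.

Taking the counted pairs of the class together, 397 pairs of 293 reactions, barriers move by 5.1 kcal/mol in the median, gaps by 0.5 kcal/mol, each taken without its sign; in eight of ten pairs the gap moves by 1.2 kcal/mol at most; where the gap is called at B3LYP-D3(BJ)/def2-SVP, in 225 pairs, the order holds at B3LYP-D3(BJ)/def2-TZVP in 183, turns in none and is too close to call in 42; the count holds this pair too.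

With a further pair of the class in view, carry the gap over from B3LYP-D3(BJ)/def2-SVP to B3LYP-D3(BJ)/def2-TZVP unchanged and allow 1.2 kcal/mol, which covers eight cases of ten; against a gap's 0.5 kcal/mol, a barrier's own median move is 5.1 kcal/mol: twice as much or more; what is counted is how the change of level carries through a pair, not the error of either level.

Here the gap moves by 0.2 kcal/mol and so lies within the 1.2 kcal/mol that eight of ten keep; the fluoro member has the lower barrier at B3LYP-D3(BJ)/def2-SVP and at B3LYP-D3(BJ)/def2-TZVP alike: the order holds.

How often such an estimate holds was counted on some computed cases of the class; for further cases it may hold less often.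

The barriers are better taken from ωB97M-V/def2-TZVP, which on the same geometries gives 38.1 kcal/mol for the 4-bromophenyl member and 36.2 kcal/mol for the fluoro member.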